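What do the drawn structures actually commit us to? The step is `C[Si:8](C)(C)[C@H:3]1[CH:5]=[CH:7][CH:4]=[C:9]1c1ccoc1>>C[Si:8](C)(C)[C@@:9]1(c2ccoc2)[CH:3]=[CH:5][CH:7]=[CH:4]1`. On the left, C3 carries a hydrogen and the trimethylsilyl group. Its ring neighbour C9 carries a furan ring, bound through one of the furan's carbons, and has a double bond to C4. On the right, C9 carries both the silyl group and the furan ring, and C3 keeps its hydrogen. So Si8-C9 forms and Si8-C3 breaks. C3-C5 and C4-C7 rise to a double bond, and C9-C4 and C7-C5 drop to a single bond.

As drawn, from left to right, this step is a [1,5]-sigmatropic shift of a silyl group around a cyclopentadiene ring.

What has to be known here? How high is the saddle point between these two minima? And when somebody quotes "the barrier", which quantity is meant?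

Unless something else is named, an energy here is an electronic energy at ωB97M-V/def2-TZVP on geometries from B3LYP-D3(BJ)/def2-SVP in the gas phase, and a barrier is counted from the reactant at its lowest located minimum. On those terms the step has a barrier of 15.8 kcal/mol in electronic energy above the reactant at its lowest located minimum at ωB97M-V/def2-TZVP//B3LYP-D3(BJ)/def2-SVP in the gas phase.

That figure comes from a bare electronic energy, so what happens once vibration at the zero point is admitted? With zero-point energy counted, the step has a barrier of 15.6 kcal/mol in electronic energy with zero-point energy above the reactant at its lowest located minimum at ωB97M-V/def2-TZVP//B3LYP-D3(BJ)/def2-SVP in the gas phase.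

Thermal terms are the next thing to check. The enthalpy of activation is the difference in enthalpy between the transition state and the reactant, with zero-point energy, thermal energy and the pressure-volume term included. The calculation assigns the step a barrier of 15.2 kcal/mol in enthalpy above the reactant at its lowest located minimum at ωB97M-V/def2-TZVP//B3LYP-D3(BJ)/def2-SVP in the gas phase.

And the free energy, in its harmonic form? Here the step shows a barrier of 16.5 kcal/mol in free energy (harmonic, 1 atm) above the reactant at its lowest located minimum at ωB97M-V/def2-TZVP//B3LYP-D3(BJ)/def2-SVP in the gas phase. How large is that move when the two kinds of energy are compared on the geometry level? Going from electronic energy to free energy (harmonic, 1 atm) at B3LYP-D3(BJ)/def2-SVP in the gas phase moves the barrier, counted from the reactant at its lowest located minimum, by 0.7 kcal/mol, which counts as about the same.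

Does the treatment of the low modes matter? Handled after Grimme, they give a barrier of 16.3 kcal/mol in free energy (low modes after Grimme, 1 atm) above the reactant at its lowest located minimum at ωB97M-V/def2-TZVP//B3LYP-D3(BJ)/def2-SVP in the gas phase.

The standard state is the last choice to test. In the harmonic treatment, the step then has a barrier of 16.5 kcal/mol in free energy (harmonic, 1 M) above the reactant at its lowest located minimum at ωB97M-V/def2-TZVP//B3LYP-D3(BJ)/def2-SVP in the gas phase. With the low modes after Grimme, the step has a barrier of 16.3 kcal/mol in free energy (low modes after Grimme, 1 M) above the reactant at its lowest located minimum at ωB97M-V/def2-TZVP//B3LYP-D3(BJ)/def2-SVP in the gas phase.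

Where does the step lead, counted between its two ends?

The step shows a 6.4 kcal/mol reaction energy in electronic energy between the minima at the two ends of the path at B3LYP-D3(BJ)/def2-SVP in the gas phase.

It also shows a 4.8 kcal/mol reaction energy in electronic energy between the minima at the two ends of the path at ωB97M-V/def2-TZVP//B3LYP-D3(BJ)/def2-SVP in the gas phase.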